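Which groups sit on or next to the reacting atoms in `C=C/[CH:5]=[N+:6](/C)[O-:2].CCC[C:7]#[N:1]>>C=C[C@@H:5]1[N:6](C)[O:2][C:7](CCC)=[N:1]1`?

On the one side, C5 carries a vinyl group and one hydrogen, and a double bond joins it to N6. The vinyl carbon next to C5 bears one hydrogen and is double-bonded to a methylene end. N6 carries a methyl group and O2. N6 bears the formal positive charge, and O2, bound to no other atom, bears the formal negative charge. On the other side, C7 carries a straight propyl group, whose carbon next to C7 is a methylene carbon. A triple bond joins C7 to N1, and N1 has no other substituent.

What class of step is this?

The step drawn here, read from left to right, is a 1,3-dipolar cycloaddition of a nitrone to a nitrile.

Which bonds are new? Two bonds form. The new bond C5-N1 joins the carbon bearing the vinyl group to the bare nitrogen end of the second molecule. The new bond O2-C7 joins the charged oxygen to the carbon bearing the propyl group. Neither molecule loses an atom, and no bond is drawn as broken.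

What becomes of the bonds already present? C5-N6 drops to a single bond. N1-C7 is drawn triple on the left and double on the right. N6-O2 is drawn single on both sides. The formal charges on N6 and O2 are absent from the product.

What does the product look like? It is a neutral five-membered ring that runs from C5 through N6, O2, C7 and N1 back to C5. Each substituent stays on its atom: the vinyl group on C5, the methyl group on N6 and the propyl group on C7. The double bond of the vinyl group is drawn alike on both sides and stands outside the ring. C5 keeps its hydrogen and now has four different neighbours, and the drawing fixes its configuration. C7 has three neighbours, and N1 has two.

What do the reacting atoms form at the saddle point? They form a ring of five atoms: C5, N6, O2, C7 and N1.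

A bond's progress is the share made of its change in Wiberg bond order from end to end of the path; the energies, electronic, in the gas phase, at B3LYP-D3(BJ)/def2-SVP, count from the complex of the two partners. 24.9 kcal/mol up to the saddle point, -7.5 kcal/mol from end to end of the path. The saddle point has C5-N1 at 2.09 Å (bond order 0.37) and O2-C7 at 1.81 Å (bond order 0.48). On the mean the two forming bonds have come 41% of their way at the saddle point; the 68 steps of its class computed alike show a median of 40%, eight of ten between 36% and 41%: this step lies at the upper edge of that span, within a point of its end. Of these steps the half with a reaction energy of -16.6 kcal/mol or under has its saddle points at a median of 39%, the other half at 41%: in this class the bonds have come less far at the saddle points of the more downhill steps; this step is of the less downhill half. The 167 classes computed alike, cut in three by their median reaction energies: in the most downhill third (-107.9 kcal/mol to -35.0 kcal/mol) the classes' saddle points lie at a median of 26%, in the middle third at 39%, in the third at the uphill end (-7.8 kcal/mol to +38.4 kcal/mol) at 51%; this step's class, at -16.6 kcal/mol, is of the middle third; for related steps textbooks know this direction, the more downhill the earlier the saddle point, as the Hammond postulate. Within 4 points of the median of this step's class: there lie eight of ten or more of its steps, and so much a next step of the class has to allow for; less far the more downhill that next step is.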